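Which bonds form and which break? Start with `C[C@H:11](C[NH:6][CH:15]=[O:1])[OH:10]>>C[C:11](C[NH:6][CH2:15][OH:1])=[O:10]`, and call it the first reaction. The reactant, `C[C@H:11](C[NH:6][CH:15]=[O:1])[OH:10]`, is a short chain with a functional group at each end. At one end you see a secondary alcohol. C11 carries a methyl group, the hydrogen H11, the hydroxyl oxygen O10 with its hydrogen H10, and a methylene group. The methylene group leads on to the nitrogen N6, and N6 carries a formyl group, which is the carbon C15 with its doubly bonded oxygen O1. You have an alcohol and a formamide in one molecule, with the methylene group and N6 standing between C11 and C15.

Now follow the two hydrogens. C11-H11 breaks and C15-H11 forms: the hydrogen on the alcohol carbon moves to the formyl carbon. O10-H10 breaks and O1-H10 forms: the hydroxyl hydrogen moves to the formyl oxygen. Two bonds break and two bonds form, and all four are bonds to hydrogen. The heavy atoms adjust around them. C11-O10 rises to a double bond, and C15-O1 drops to a single bond. In the product, `C[C:11](C[NH:6][CH2:15][OH:1])=[O:10]`, C11 is the carbonyl carbon of a methyl ketone. C15 is now a saturated carbon that bears the former H11, the hydrogen it already had, N6, and a new hydroxyl group made of O1 and the former H10. What was an alcohol is a ketone, and what was a formamide is a hydroxymethyl amine. The molecule has handed two hydrogens from one end of itself to the other. Trace the atoms round: C11, H11, C15, O1, H10, O10, and you are at C11 again. Six of the seven named atoms form a ring at the transition state, and N6, joined to C15, stands outside it.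

Now look at `C=[C:9]([C:13](N)=O)/[C:3](N)=[N:14]/C>>C=[C:9]=[C:3](N)[N:14](C)[C:13](N)=O`, the second reaction. The reactant, `C=[C:9]([C:13](N)=O)/[C:3](N)=[N:14]/C`, is built round the carbon C9. C9 holds a terminal methylene group by a double bond, and it holds two further carbons by single bonds. One of them is C13, the carbonyl carbon of a primary amide, with its oxygen and its amino group. The other is C3, the carbon of an amidine. C3 bears an amino group and is doubly bonded to N14, and N14 bears a methyl group.

Here a whole group moves. C13-C9 breaks and C13-N14 forms: the amide group leaves the carbon C9 and lands on the amidine nitrogen. One bond breaks and one bond forms, each of them between two heavy atoms. C3-C9 rises to a double bond, and C3-N14 drops to a single bond. In the product, `C=[C:9]=[C:3](N)[N:14](C)[C:13](N)=O`, C9 has a double bond on either side, one to the methylene group and one to C3, an allene unit. N14 now holds three single bonds, to its methyl group, to C3 and to C13. C13 has a nitrogen on each side of its carbonyl group and is the carbon of a urea. The reacting atoms C9, C13, N14 and C3 form a ring of four atoms. Every hydrogen of the molecule stays on the atom that held it at the start.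

What do the drawings have in common, and where do they part? In both, something travels within a single molecule, and the bonds that change close a ring on the way. In both, a double bond vanishes in one place and a new one appears in another, and a carbon next to nitrogen and doubly bonded to oxygen takes up a new bond. They part in what travels: two hydrogen atoms in the one, an amide group in the other. They part in the ring, six atoms against four, and in the count of bonds, two formed and two broken against one and one. The hydrogen transfer trades a formyl carbonyl group for a ketone carbonyl group, while the amide shift carries its carbonyl group along intact. Put the two side by side and in the first reaction a hydrogen is among the atoms whose bonds form or break, in the second reaction none is; both start from one molecule and end as one.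

Each barrier is counted from the minimum at the reactant end of the path; all stand at ωB97M-V/def2-TZVP on geometries from B3LYP-D3(BJ)/def2-SVP in the gas phase. A frequency calculation at B3LYP-D3(BJ)/def2-SVP gives the zero-point and thermal terms; the temperature is 298.15 K. For the first reaction, in kcal/mol: 60.7 in electronic energy, 55.9 with zero-point energy, 55.2 as an enthalpy, 56.8 as a free energy (harmonic, 1 atm), 56.5 as a free energy (low modes after Grimme, 1 M). For the second reaction, in kcal/mol: 59.0 in electronic energy, 56.7 with zero-point energy, 57.0 as an enthalpy, 56.2 as a free energy (harmonic, 1 atm), 56.4 as a free energy (low modes after Grimme, 1 M). A move of the standard state from 1 atm to 1 M changes neither free-energy barrier: one species goes in and one saddle point comes out in each reaction. Apart from the standard state, the last step moves the first reaction's barrier by about -0.3 and the second's by about +0.1 kcal/mol: the low modes' treatment after Grimme.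

With the hydrogen transfer placed beside the amide shift, in electronic energy the first reaction's barrier is the higher by 1.7 kcal/mol; in free energy (low modes after Grimme, 1 M) the two lie within 1.0 kcal/mol of each other: the gap has closed to within that mark. For the two travelling hydrogens and the travelling amide group, with zero-point energy the first reaction's barrier changes by -4.8 and the second reaction's by -2.3 kcal/mol: the lower step, by 2.5 kcal/mol, is the first reaction's. Count the bonds to hydrogen off the drawings and you find nine in each reactant: above 2,500 cm-1 the first reaction has nine modes in the reactant and seven at the saddle point, the second nine and nine; in both the first count equals the number of bonds to hydrogen atoms; in the first reaction two bonds to hydrogen break, C11-H11 and O10-H10, and two such modes are missing at the saddle point; in the second reaction none breaks and none is missing. C11-H11 and O10-H10 are the two bonds to hydrogen that break, and the first reaction's zero-point step has -9.2 from the modes above 2,500 cm-1 and +4.4 kcal/mol from all other modes together, the second's 0.0 and -2.3 kcal/mol: the part of the modes above 2,500 cm-1 is the lower in the first reaction, by 9.2 kcal/mol. Hydrogen transfer beside amide shift: in this pair, as in 79 of 100 of its kind, the lower zero-point step is that of the reaction with a hydrogen among the atoms whose bonds form or break. The modes above 2,500 cm-1 are the stretches of the bonds to hydrogen; in the first reaction the two bonds to hydrogen that break have no such stretch at the saddle point, and these stretches' zero-point energy comes off the barrier. Take the hydrogen transfer from alcohol to formamide, with its ring of six: -4.8 kcal/mol is the first reaction's zero-point step; the 1,084 reactions from one molecule with a hydrogen among the atoms whose bonds form or break, whose changing bonds close a ring of six, have a median of -3.9, with the first tenth at -5.4 and the last at -2.1 kcal/mol: it lies between the two tenths. Turn to the amide shift from carbon to nitrogen, with its ring of four: -2.3 kcal/mol is the second reaction's zero-point step; the 2,894 reactions from one molecule with no hydrogen among the atoms whose bonds form or break, whose changing bonds close a ring of four, have a median of -1.9, with the first tenth at -3.3 and the last at -0.8 kcal/mol: it lies between the two tenths.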